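The question is how high the barrier of `O=C[C:4]([CH:5]=[CH2:8])=[CH2:7].c1cncc(C[CH:6]=[O:2])c1>>O=C[C:4]1=[CH:5][CH2:8][O:2][C@@H:6](Cc2cccnc2)[CH2:7]1` stands and on what that number depends.

In `[CH2:8]=[CH:5][C:4](=[CH2:7])C=O` the formyl group sits on C4, which also carries the methylene end C7 and the vinyl group C5 and C8. In `[O:2]=[CH:6]Cc1cccnc1` the aldehyde carbon C6 bears O2 and a methylene arm that links it to the pyridine ring. Two bonds must form, C7-C6 and C8-O2, so a six-membered ring closes in `O=C[C:4]1=[CH:5][CH2:8][O:2][C@@H:6](Cc2cccnc2)[CH2:7]1`. C4-C5 rises to a double bond, while C7-C4, C5-C8 and C6-O2 drop to single bonds. The step drawn here, read from left to right, is a hetero-Diels-Alder reaction of a diene with a heterodienophile. The transition state is endo, and its reacting atoms form a ring of six.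

The forecaster reasoned that the formyl group on C4 would make the diene a reluctant donor toward an aldehyde. It reasoned that an aldehyde with no Lewis acid beside it would be a weak acceptor. The forecaster expected a barrier above that of an all-carbon case with a well-matched pair. For the energy of the whole step, the forecaster reasoned that two pi bonds would give way to two sigma bonds with the formyl conjugation retained. It expected less energy released than in an all-carbon cycloaddition.

Now to the numbers: what follows is electronic energy at ωB97M-V/def2-TZVP on geometries from B3LYP-D3(BJ)/def2-SVP in the gas phase, with each barrier counted from the separated molecules, wherever nothing else is named. Counted in this way, the saddle point has a barrier that comes to 22.3 kcal/mol above the separated molecules, in electronic energy at ωB97M-V/def2-TZVP//B3LYP-D3(BJ)/def2-SVP in the gas phase. On the height of this climb, the blind forecast of 29.0 kcal/mol for the barrier in electronic energy above the separated molecules at ωB97M-V/def2-TZVP//B3LYP-D3(BJ)/def2-SVP in the gas phase lies 6.7 kcal/mol over the calculated value.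

The starting point of the count is the first thing to vary. The two partners also form a complex, the minimum at the reactant end of the path, and counting from it yields a barrier that comes to 26.7 kcal/mol above the complex of the two partners, in electronic energy at ωB97M-V/def2-TZVP//B3LYP-D3(BJ)/def2-SVP in the gas phase. Counted from the complex of the two partners the barrier in electronic energy at B3LYP-D3(BJ)/def2-SVP in the gas phase is 6.4 kcal/mol higher than counted from the separated molecules. The depth of the complex is no sharp number here: in a double-zeta basis close partners borrow each other's basis functions, and that lowers both the complex and the transition state by a few kcal/mol against the separated molecules.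

The level of theory comes next, on fixed structures. One set of structures, the saddle point and the minima on both sides as optimised at B3LYP-D3(BJ)/def2-SVP, gives a barrier in electronic energy above the separated molecules in the gas phase of 15.0 kcal/mol at B3LYP-D3(BJ)/def2-SVP, 14.4 kcal/mol at B3LYP-D3(BJ)/6-31G(d), 22.2 kcal/mol at M06-2X/def2-TZVP, 23.2 kcal/mol at ωB97X-D/def2-TZVP and 22.3 kcal/mol at ωB97M-V/def2-TZVP. With the basis set alone exchanged, going from B3LYP-D3(BJ)/def2-SVP to B3LYP-D3(BJ)/6-31G(d)//B3LYP-D3(BJ)/def2-SVP, in electronic energy in the gas phase, moves the barrier, counted from the separated molecules, by 0.6 kcal/mol: the two values count as about the same. With functional and basis set both exchanged, going from B3LYP-D3(BJ)/def2-SVP to M06-2X/def2-TZVP//B3LYP-D3(BJ)/def2-SVP, in electronic energy in the gas phase, raises the barrier, counted from the separated molecules, by 7.2 kcal/mol, and going from B3LYP-D3(BJ)/def2-SVP to ωB97X-D/def2-TZVP//B3LYP-D3(BJ)/def2-SVP, in electronic energy in the gas phase, raises the barrier, counted from the separated molecules, by 8.2 kcal/mol.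

Continuum models of the surroundings come last. At B3LYP-D3(BJ)/def2-SVP, in electronic energy, a conductor-like polarizable continuum model of toluene in place of the gas phase raises the barrier, counted from the separated molecules, by 1.1 kcal/mol, and at B3LYP-D3(BJ)/def2-SVP, in electronic energy, the SMD (solvation model based on density) continuum model of toluene in place of the gas phase raises the barrier, counted from the separated molecules, by 1.2 kcal/mol. In the second pair of models, at B3LYP-D3(BJ)/def2-SVP, in electronic energy, a conductor-like polarizable continuum model of acetonitrile in place of the gas phase raises the barrier, counted from the separated molecules, by 2.2 kcal/mol, and at B3LYP-D3(BJ)/def2-SVP, in electronic energy, the SMD (solvation model based on density) continuum model of acetonitrile in place of the gas phase raises the barrier, counted from the separated molecules, by 1.7 kcal/mol.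

What remains is where the step leads. The path closes with a reaction energy of -26.1 kcal/mol between the minima at the two ends of the path, in electronic energy at ωB97M-V/def2-TZVP//B3LYP-D3(BJ)/def2-SVP in the gas phase. The step also shows a reaction energy of -25.0 kcal/mol between the minima at the two ends of the path, in electronic energy at B3LYP-D3(BJ)/def2-SVP in the gas phase. The calculation further assigns it a reaction energy of -32.8 kcal/mol between the separate, relaxed molecules of the two sides, in electronic energy at ωB97M-V/def2-TZVP//B3LYP-D3(BJ)/def2-SVP in the gas phase. As for the energy of the whole step, the blind forecast of -22.0 kcal/mol for the reaction energy in electronic energy between the separate, relaxed molecules of the two sides at ωB97M-V/def2-TZVP//B3LYP-D3(BJ)/def2-SVP in the gas phase lies 10.8 kcal/mol over the calculated value.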